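Question: for the addition of `C=C` to `C=C1CCC1=C`, describe the step from its structures and state what each level of theory gives for its barrier and its reaction energy.

Answer. In `C1C[C:3](=[CH2:8])[C:7]1=[CH2:5]` the ring carbons C3 and C7 are neighbours in a four-membered ring, and each carries a methylene group outside the ring, C8 on C3 and C5 on C7. The remaining two ring atoms are saturated methylene groups and take no part. The partner `[CH2:2]=[CH2:6]` has nothing but hydrogen on C2 and C6. To reach `C1C[C:3]2=[C:7]1[CH2:5][CH2:2][CH2:6][CH2:8]2`, C5-C2 forms and C8-C6 forms. C5-C7 drops to a single bond, C3-C8 drops to a single bond, and C2-C6 drops to a single bond, while C7-C3 rises to a double bond. The product thus has a new six-membered ring that shares this double bond with the four-membered one. At the saddle point the reacting atoms form a ring of six atoms. The saddle point and the minima on both sides were optimised at B3LYP-D3(BJ)/def2-SVP; the other levels are single points on those geometries.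

How high is the barrier, and what does the step release? On the convention, what follows is electronic energy at B3LYP-D3(BJ)/def2-SVP in the gas phase wherever nothing else is named, with each barrier counted from the separated molecules. The optimisation level itself yields a 16.1 kcal/mol barrier in electronic energy above the separated molecules at B3LYP-D3(BJ)/def2-SVP in the gas phase. Across the whole step it gives a -45.7 kcal/mol reaction energy in electronic energy between the separate, relaxed molecules of the two sides at B3LYP-D3(BJ)/def2-SVP in the gas phase.

What does a second basis set with the same functional give? The single points lead to a 15.6 kcal/mol barrier in electronic energy above the separated molecules at B3LYP-D3(BJ)/6-31G(d)//B3LYP-D3(BJ)/def2-SVP in the gas phase. Against the geometry's own level, going from B3LYP-D3(BJ)/def2-SVP to B3LYP-D3(BJ)/6-31G(d)//B3LYP-D3(BJ)/def2-SVP, in electronic energy in the gas phase, moves the barrier, counted from the separated molecules, by 0.5 kcal/mol, which counts as about the same. For the step from end to end the calculation finds a -46.4 kcal/mol reaction energy in electronic energy between the separate, relaxed molecules of the two sides at B3LYP-D3(BJ)/6-31G(d)//B3LYP-D3(BJ)/def2-SVP in the gas phase.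

What does the third level give? Here the saddle point stands at a 22.7 kcal/mol barrier in electronic energy above the separated molecules at ωB97M-V/def2-TZVP//B3LYP-D3(BJ)/def2-SVP in the gas phase. The two sides are separated by a -45.8 kcal/mol reaction energy in electronic energy between the separate, relaxed molecules of the two sides at ωB97M-V/def2-TZVP//B3LYP-D3(BJ)/def2-SVP in the gas phase. As for the shift, going from B3LYP-D3(BJ)/def2-SVP to ωB97M-V/def2-TZVP//B3LYP-D3(BJ)/def2-SVP, in electronic energy in the gas phase, raises the barrier, counted from the separated molecules, by 6.5 kcal/mol.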